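I begin with what the forecaster could see. It had the drawn reaction, `C=C(C[CH:2](C)[CH:3]=O)[NH2:6]>>C=C(C[CH2:2]C)[NH:6][CH:3]=O`, the bonds that change, the level and the medium. It had no number from the calculation.

I read the drawing myself. C2 carries a methyl group, a methylene link and the formyl carbon C3. N6 carries H6 and stands on a carbon with a double bond to a methylene end. The methylene link joins that carbon to C2. Two bonds form, C2-H6 and N6-C3. Two bonds break, N6-H6 and C2-C3. So the formyl group goes from C2 to N6, and H6 goes from N6 to C2. The reacting atoms form a ring of four atoms at the transition state.

What would someone make of this with structures alone? The forecaster reasoned that a four-center exchange of a carbon group and a hydrogen would be costly. It expected C3 to bridge C2 and N6 in what it mistook for a pentacoordinate-like arrangement, though a bridging C3 would be only tetracoordinate. It expected H6 to bridge the same two atoms at the same time, with poor orbital overlap. The forecaster reasoned that the lone pair on N6 could reach toward the formyl carbon. It expected the N6-C3 bond to be partly developed at the saddle point. The forecaster reasoned that the formamide product would lie clearly downhill, and that this would pull the saddle point toward the reactant side. The forecaster argued that the forming bonds would have to be advanced before the breaking bonds let go. The forecaster concluded that the transition state would be central. It pictured H6 midway between N6 and C2, and it expected N6-C3 to be still long.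

Now I go to the saddle point itself. The calculation locates it with a single imaginary frequency of 1406i cm-1. Of the stretching of the four forming and breaking bonds in the imaginary mode, C2-H6 makes up 73%. Of the stretching of the four forming and breaking bonds in the imaginary mode, N6-H6 makes up 27%.

I take the bond that H6 makes to carbon. The optimised structure has C2-H6 at 1.62 Å at the transition state. The forecast of 1.42 Å for C2-H6 is 0.20 Å shorter than the calculated value. The finished bond stands at C2-H6 at 1.10 Å at the product end of the path.

Now the bond to the formyl carbon. The saddle point has N6-C3 at 1.58 Å at the transition state. The forecast of 1.90 Å for N6-C3 is 0.32 Å longer than the calculated value. The finished bond stands at N6-C3 at 1.37 Å at the product end of the path.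

I turn to the two bonds that break. They begin as N6-H6 at 1.02 Å at the reactant end of the path and C2-C3 at 1.52 Å. Then come N6-H6 at 1.15 Å at the transition state and C2-C3 at 2.28 Å.

Next I ask how the bonding stands. The charges are IAO charges and the bond orders are of Wiberg's kind, in the IAO basis. C2-H6 has covered 23% of the way to its product bond order at the transition state, and N6-C3 has covered 63% of the way to its product bond order. N6-H6 has covered 35% of the way to its product bond order, and C2-C3 has covered 66% of the way to its product bond order. By this measure the guess that the forming bonds would advance first does not hold: taken together, the breaking bonds are ahead. On average the four forming and breaking bonds stand at 47% of their change in bond order. The blind forecast that the transition state would be central holds: this is a central transition state.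

I look closer at that structure. It has a synchronicity of 0.75 at the transition state. The bond order of N6-C3 at the transition state, 0.76, is larger than that of C2-H6, 0.22. Along the path C2-H6 lags behind N6-C3, and along the path N6-H6 and C2-H6 change together. The path runs in one stage.

Then the charges at the two ends of the exchange. For N6 I set N6 with a charge of -0.49 e at the reactant end of the path beside N6 with a charge of -0.30 e at the transition state. For C2 I set C2 with a charge of -0.13 e at the reactant end of the path beside C2 with a charge of -0.37 e at the transition state.

Energies remain, and I fix the convention: barriers are counted from the minimum at the reactant end of the path; unless something else is named they are given in electronic energy, in the gas phase, at B3LYP-D3(BJ)/def2-SVP. The step ends with a -15.4 kcal/mol reaction energy in electronic energy between the minima at the two ends of the path at B3LYP-D3(BJ)/def2-SVP in the gas phase. Now the climb. One treatment gives an 81.4 kcal/mol barrier in electronic energy above the minimum at the reactant end of the path at M06-2X/def2-TZVP//B3LYP-D3(BJ)/def2-SVP in the gas phase. Another gives an 81.3 kcal/mol barrier in electronic energy above the minimum at the reactant end of the path at ωB97M-V/def2-TZVP//B3LYP-D3(BJ)/def2-SVP in the gas phase. The third gives a 78.0 kcal/mol barrier in electronic energy above the minimum at the reactant end of the path at B3LYP-D3(BJ)/def2-SVP in the gas phase. The blind forecast of 52.0 kcal/mol for the barrier in electronic energy above the minimum at the reactant end of the path at B3LYP-D3(BJ)/def2-SVP in the gas phase lies 26.0 kcal/mol under the calculated value.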